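Six reacting atoms make up the ring at the saddle point of this step, `C[CH:8]1C[CH:3]1[C:5](O)=[CH2:9].[H][H]>>C[CH2:8]C/[CH:3]=[C:5](\O)[CH3:9]`: Ha, Hb, C9, C5, C3 and C8. What can be read off the structures before any calculation? In the drawn reactant, C8 and C3 belong to a three-membered carbon ring, C3 is bonded to C5, and C5 bears the hydroxyl group and a double bond to the methylene end C9. Across the step, C8-Ha forms, C9-Hb forms, Ha-Hb breaks and C8-C3 breaks. C9-C5 drops to a single bond, and C5-C3 rises to a double bond. So the three-membered ring opens, and Ha ends on C8 while Hb ends on C9.

Any barrier for this step is a barrier at some level, and that level has to be named. The saddle point and the minima on both sides were optimised at B3LYP-D3(BJ)/def2-SVP in gas phase; each other level is a single point on those geometries. Three questions stay open. What does the change to B3LYP/def2-SVP do to the barrier? What does the change to M06-2X/def2-TZVP do? And what are the barriers themselves?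

First the convention has to be clear: unless something else is named, an energy here is an electronic energy at B3LYP-D3(BJ)/def2-SVP in the gas phase, and a barrier is counted from the separated molecules.

Take B3LYP/def2-SVP first. In electronic energy in the gas phase, the change from B3LYP-D3(BJ)/def2-SVP to B3LYP/def2-SVP//B3LYP-D3(BJ)/def2-SVP raises the barrier, counted from the separated molecules, by 4.7 kcal/mol. Then comes M06-2X/def2-TZVP. In electronic energy in the gas phase, the change from B3LYP-D3(BJ)/def2-SVP to M06-2X/def2-TZVP//B3LYP-D3(BJ)/def2-SVP raises the barrier, counted from the separated molecules, by 10.9 kcal/mol.

A shift alone leaves open where each barrier stands, so the barriers come now, in the same order of levels, with the geometry's own level at the head. On the geometries optimised at B3LYP-D3(BJ)/def2-SVP, the saddle point's and those of the minima on both sides, the barrier in electronic energy above the separated molecules in the gas phase comes to 51.5 kcal/mol at B3LYP-D3(BJ)/def2-SVP, 56.1 kcal/mol at B3LYP/def2-SVP and 62.3 kcal/mol at M06-2X/def2-TZVP.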